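A: Start with the drawing, `FC(F)(F)C(F)(F)[C:1]([CH2:5][CH2:6][CH:4]=[CH2:2])=[CH2:8]`. C1 carries the pentafluoroethyl group, the methylene C8 by a double bond, and the methylene C5 by a single bond. C5 is joined to C6, C6 to C4, and C4 is doubly bonded to the terminal methylene C2.

B: And the product, `FC(F)(F)C(F)(F)[C:1](=[CH2:5])[CH2:8][CH2:2][CH:4]=[CH2:6]`, is the same molecule as drawn, only with the labels moved round. The fluorinated group stays on C1 throughout.

A: Yes. Reading one drawing against the other, C2-C8 forms and C6-C5 breaks. C4-C6 rises to a double bond, and so does C5-C1. C2-C4 drops to a single bond, as does C1-C8. The reacting atoms C1, C8, C2, C4, C6 and C5 form a ring of six atoms at the transition state, and its shape in the calculation is a boat.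

B: Then my questions. Where do the atoms of the two sigma bonds stand near the reactant end of the path? Where does the transition state lie? How high is the barrier? And is there any stop on the way?

A: Two conventions, then we walk. For the bonds, by bond order is meant the Wiberg bond order in the IAO basis, by charge the IAO charge. For the heights, energies are given in electronic energy at B3LYP-D3(BJ)/def2-SVP in the gas phase, unless something else is named, and a barrier is counted from the minimum at the reactant end of the path.

B: Begin near the reactant end. Look at the gap between the two methylene ends C2 and C8, and at the link between C6 and C5.

A: In the computed path, 4% into the stretch of the path in which the bonds change, the electronic energy at B3LYP-D3(BJ)/def2-SVP in the gas phase stands at 16.7 kcal/mol above the minimum at the reactant end of the path; C2-C8 is 2.59 Å long (bond order 0.04), C6-C5 is 1.67 Å long (0.90).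

B: Now the point at which each of these two bonds has made its change by the midway mark.

A: For the link that is given up, C6-C5 reaches half of its change at 45% of the stretch of the path in which the bonds change. For the new one, C2-C8 reaches half of its change at 55% of that stretch.

B: And the saddle point itself?

A: On the same scale, the transition state lies at 51% of that stretch. By the bonds, judged by how far the bond changes have come, the transition state is central.

B: Does the path pause anywhere between the ends?

A: The calculation answers plainly: the path runs in one stage.

B: Then the height of the boat saddle point.

A: The path's own summit corresponds to a barrier of 37.2 kcal/mol in electronic energy above the minimum at the reactant end of the path at B3LYP-D3(BJ)/def2-SVP in the gas phase. A second energy evaluation on the same geometries yields a barrier of 43.4 kcal/mol in electronic energy above the minimum at the reactant end of the path at ωB97M-V/def2-TZVP//B3LYP-D3(BJ)/def2-SVP in the gas phase.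

B: Finish at the product end. Same two pairs of atoms: C2 with C8, and C6 with C5.

A: There, 97% into the stretch of the path in which the bonds change, the electronic energy at B3LYP-D3(BJ)/def2-SVP in the gas phase stands at 17.3 kcal/mol above the minimum at the reactant end of the path; C2-C8 is 1.66 Å long (bond order 0.91), C6-C5 is 2.61 Å long (0.04).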